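The forecaster could see the structures, the bonds that change, the level and the medium, and it could see no number of the calculation. Drawn, the step is `Cc1co[c:6]([N:5]=[N+:2]=[N-:8])[n:1]1>>Cc1co[c:6]2[n:5][n:2][n:8][n:1]12`.

The step drawn here, read from left to right, is an azide-tetrazole ring closure.

What can be read off the drawing? The left side holds a five-membered ring of one oxygen, one nitrogen and three carbons. A chain of three nitrogens hangs from one ring carbon, and a methyl group stands on another. C6 carries the ring oxygen, N1 and N5. The way from N8 to N1 in the drawing runs through N2, N5 and C6. The right side holds two five-membered rings that share one edge. The new bond is N1-N8, and nothing is drawn as breaking.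

What should this closure cost? The forecaster reasoned that the azide chain would bend from its near-linear shape toward N1. It argued that the cost would come from three things: bending the chain, disturbing the starting ring at C6 and N1, and bringing two nitrogen atoms into bonding distance. The forecaster inferred a figure for the barrier from those three costs.

Where should the saddle point lie? The forecaster reasoned that N1-N8 there should lie between the nonbonded gap of the bent azide and the finished bond of the product. The forecaster settled on one length in that range. That would place the transition state centrally between reactant and product.

Now the calculation. Does the closure have a saddle point? The calculation locates one with a single imaginary frequency of 322i cm-1.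

How long is the new bond? The product has N1-N8 measuring 1.35 Å at the product end of the path. The optimised saddle structure has N1-N8 measuring 1.88 Å at the transition state. The forecast of 2.05 Å for N1-N8 came out 0.17 Å too long.

How do the electrons and bonds stand at that point? The charges are IAO charges and the bond orders are of Wiberg's kind, in the IAO basis, at B3LYP-D3(BJ)/def2-SVP. On one atom of the new bond, the path shows -0.37 e on N1 at the reactant end of the path and -0.24 e on N1 at the transition state. On its partner, it shows -0.11 e on N8 at the reactant end of the path and -0.05 e on N8 at the transition state. The saddle structure carries an N1-N8 bond order of 0.54 and a C6-N5 bond order of 1.25. Beside them stand an N2-N8 bond order of 2.03 and a C6-N1 bond order of 1.41. N1-N8 stands at 44% of its change in bond order. Along the path the bonds change in one stage. The blind forecast that the transition state would be central holds: the saddle point is central.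

What does the closure cost in energy? Unless something else is named, an energy here is an electronic energy at ωB97M-V/def2-TZVP on geometries from B3LYP-D3(BJ)/def2-SVP in the gas phase, and a barrier is counted from the reactant at its lowest located minimum. The two sides of the step are set apart by a reaction energy in electronic energy between the separate, relaxed molecules of the two sides at ωB97M-V/def2-TZVP//B3LYP-D3(BJ)/def2-SVP in the gas phase that comes to 7.7 kcal/mol.

Does a surrounding continuum move the climb? Going from the gas phase to a conductor-like polarizable continuum model of toluene at B3LYP-D3(BJ)/def2-SVP, in electronic energy, moves the barrier, counted from the reactant at its lowest located minimum, by 0.5 kcal/mol, which counts as about the same. Going from the gas phase to the SMD (solvation model based on density) continuum model of toluene at B3LYP-D3(BJ)/def2-SVP, in electronic energy, lowers the barrier, counted from the reactant at its lowest located minimum, by 1.3 kcal/mol. Going from the gas phase to the SMD (solvation model based on density) continuum model of acetonitrile at B3LYP-D3(BJ)/def2-SVP, in electronic energy, lowers the barrier, counted from the reactant at its lowest located minimum, by 2.0 kcal/mol.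

And how high is the climb itself across the functionals and basis sets? On the geometries optimised at B3LYP-D3(BJ)/def2-SVP, the saddle point's and those of the minima on both sides, the barrier in electronic energy above the reactant at its lowest located minimum in the gas phase comes to 28.8 kcal/mol at B3LYP-D3(BJ)/def2-SVP, 28.5 kcal/mol at B3LYP-D3(BJ)/def2-TZVP, 28.8 kcal/mol at PBE0-D3(BJ)/def2-SVP, 27.5 kcal/mol at PBE0-D3(BJ)/def2-TZVP and 26.9 kcal/mol at ωB97M-V/def2-TZVP. The blind forecast of 24.0 kcal/mol for the barrier in electronic energy above the reactant at its lowest located minimum at ωB97M-V/def2-TZVP//B3LYP-D3(BJ)/def2-SVP in the gas phase came out 2.9 kcal/mol too low.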